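`FC(F)(F)[C:2]([CH:6]=[CH2:9])=[CH2:7].CC(=O)/[CH:4]=[CH:5]/Cl`

The bonds to be made and lost join the labelled atoms C2, C4, C5, C6, C7 and C9 in the reaction as drawn: `FC(F)(F)[C:2]([CH:6]=[CH2:9])=[CH2:7].CC(=O)/[CH:4]=[CH:5]/Cl>>CC(=O)[C@@H:4]1[CH2:9][CH:6]=[C:2](C(F)(F)F)[CH2:7][C@H:5]1Cl`.

As drawn, from left to right, this step is a Diels-Alder reaction.

C9-C4 and C7-C5 are the two new bonds on the product side. Each joins a methylene end of the diene to a carbon of the alkene in the other reactant. The diene, `[CH2:9]=[CH:6][C:2](=[CH2:7])C(F)(F)F`, is a chain of four carbons, C7, C2, C6 and C9, drawn with two double bonds. Its trifluoromethyl group stands on C2, and C6 carries one hydrogen. The other reactant, `CC(=O)/[CH:4]=[CH:5]/Cl`, is a methyl ketone with an acetyl group on C4 and a chlorine atom on C5. Each of these two carbons carries one hydrogen, and the acetyl group and chlorine are drawn trans across the double bond. On the product side, C4-C5 drops to a single bond. C9-C6 drops to a single bond, and C2-C7 drops to a single bond. C6-C2 rises to a double bond. The product, `CC(=O)[C@@H:4]1[CH2:9][CH:6]=[C:2](C(F)(F)F)[CH2:7][C@H:5]1Cl`, is a cyclohexene with the ring sequence C4, C9, C6, C2, C7, C5. C4 and C5 are drawn as stereocentres in it.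

By reaction energy is meant the difference between the separate, relaxed molecules of the two sides; all energies are electronic energies in the gas phase; both levels are run on one set of geometries, from B3LYP-D3(BJ)/def2-SVP.

At B3LYP/def2-SVP this step's reaction energy is -41.5 kcal/mol; at B3LYP-D3(BJ)/def2-SVP it is -50.3 kcal/mol; the shift is -8.8 kcal/mol.

Over 4,069 counted steps of this class, the median shift is -9.3 kcal/mol and eight of ten fall between -11.3 kcal/mol and -7.7 kcal/mol; among those counted, this step lies inside that span.

As to a further step of the class, take 9.3 kcal/mol off its reaction energy at B3LYP/def2-SVP to estimate the one at B3LYP-D3(BJ)/def2-SVP; 2.0 kcal/mol is the margin, that span's farthest reach from its median; such a margin covers the move from one level to the other and says nothing of the error left at the second.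

This step by the rule: -41.5 kcal/mol less 9.3 kcal/mol comes to -50.8 kcal/mol; at B3LYP-D3(BJ)/def2-SVP the calculation gives -50.3 kcal/mol, a gap of 0.5 kcal/mol, inside the margin.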